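Study note, drawing first: `[CH2:9]=[S+:7][O-:8].C[C:3](C)=[CH:4]c1ccncc1>>C[C:3]1(C)[CH2:9][S:7][O:8][C@@H:4]1c1ccncc1`. On the left stand two molecules. The alkene `C[C:3](C)=[CH:4]c1ccncc1` has two methyl groups on C3, and C4 carries one hydrogen and a pyridine ring, joined through the ring carbon opposite the ring nitrogen. The other molecule, `[CH2:9]=[S+:7][O-:8]`, is a chain of three heavy atoms: C9 is an unsubstituted methylene end, double-bonded to S7, and S7 is bonded to O8, with a formal plus on S7 and a formal minus on O8. The step drawn here, read from left to right, is a 1,3-dipolar cycloaddition of a sulfine (a thiocarbonyl oxide) to an alkene.

On the right stands one molecule, `C[C:3]1(C)[CH2:9][S:7][O:8][C@@H:4]1c1ccncc1`, built around a five-membered ring of three carbons, one sulfur and one oxygen. Two bonds are new on this side. C9-C3 forms, joining the methylene end to the alkene carbon with the two methyl groups. O8-C4 forms, joining the oxygen to the alkene carbon with the pyridine ring. C9-S7 drops to a single bond, and C3-C4 drops to a single bond. The formal charges on S7 and O8 are gone, and the product is drawn neutral. C3 is a quaternary carbon on the right, and C4 is a stereocentre, drawn with one defined configuration.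

Throughout this class two molecules become one; for both reaction energies the reactant side's energy is taken off the product side's: a difference between the separate, relaxed molecules of the two sides; the level is B3LYP-D3(BJ)/def2-SVP in the gas phase, for geometries and harmonic frequencies too; each species counts as an ideal gas at 1 atm, 298.15 K. The electronic reaction energy of this step, -43.5 kcal/mol, becomes -24.8 kcal/mol in free energy: the correction amounts to +18.7 kcal/mol. Two molecules end as one, so free motion has turned into vibration: the entropy term alone comes to +15.0 kcal/mol; the rest of the correction, +3.7 kcal/mol, is zero-point energy and thermal enthalpy. Taking every class together, over 22,021 computed steps in which two molecules become one, none larger than 28 non-hydrogen atoms, the median of the corrections is +18.1 kcal/mol and four in five fall between +16.1 kcal/mol and +19.7 kcal/mol; a step of an unknown class can go by this: add 18.1 kcal/mol to its electronic reaction energy, give or take 2.0 kcal/mol. The margin is too narrow for some kinds of joining, though, whose correction is only about 15 kcal/mol. Narrowed to this class (512 counted steps) the median correction is +18.6 kcal/mol and four in five fall between +17.7 kcal/mol and +19.7 kcal/mol; this step's own correction lies inside that range. The finer rule puts the reaction energy in free energy of a further step of the class at its electronic reaction energy plus 18.6 kcal/mol, margin 1.1 kcal/mol (how far that range reaches from its median); it is the correction's spread that the margin measures: how accurate the reaction energy is at this level is another matter. This step by the coarser rule: -25.4 kcal/mol, against -24.8 kcal/mol from the calculation, a gap of 0.6 kcal/mol, inside that rule's margin of 2.0 kcal/mol. The class's rule on this step: -43.5 kcal/mol plus 18.6 kcal/mol gives -24.9 kcal/mol, 0.1 kcal/mol from the computed -24.8 kcal/mol, inside the class's margin of 1.1 kcal/mol; the nearer estimate is the class's. Oxidised sulfur needs a larger basis than def2-SVP. This step's electronic reaction energy is better taken from ωB97M-V/def2-TZVP, which on the same geometries gives -35.6 kcal/mol.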